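`CC(C)(c1cccc(C#N)c1)[CH:3]=[O+:4][BH3-:7]`

Start with what hangs on the reacting atoms. C3 is an aldehyde carbon: it has one hydrogen of its own, a double bond to O4, and a bond to a carbon carrying two methyl groups and a benzene ring, with a cyano group meta on that ring. O4 bears a formal plus charge and is bonded to B7, which bears a formal minus charge and three hydrogens, H7 among them. The step as drawn: `CC(C)(c1cccc(C#N)c1)[CH:3]=[O+:4][BH3-:7]>>CC(C)(c1cccc(C#N)c1)[CH2:3][O:4][BH2:7]`. The step drawn here, read from left to right, is a hydride shift from boron to carbon in the Lewis adduct of a borane and a carbonyl compound. The left side is borane bound through O4 to the aldehyde; the right side is an alkoxyborane with no formal charges. H7 leaves B7 and passes to C3: the B7-H7 bond breaks and the H7-C3 bond forms. C3-O4 drops to a single bond. In the product, C3 is a methylene carbon bonded to O4, and O4 links C3 to B7. B7 carries two hydrogens and O4. Barriers are heights above the reactant at its lowest located minimum; no structure was relaxed in a solvent model: each such model acts on the gas-phase geometries as they are; all barriers rest on electronic energies from B3LYP-D3(BJ)/def2-SVP. This step has a barrier of 14.9 kcal/mol in the gas phase and one of 16.8 kcal/mol in a conductor-like polarizable continuum model of toluene: the change of medium shifts the barrier by +1.9 kcal/mol. Across the 257 steps counted in this class, this change of medium moves the barrier by +1.5 kcal/mol in the median; +1.1 kcal/mol to +1.9 kcal/mol covers eight of ten steps; this step is one of the counted; it lies at the upper edge of that span. As for a further step of this class, add 1.5 kcal/mol to its barrier in the gas phase to estimate the one in the conductor-like model of toluene; the margin that goes with the estimate is 0.4 kcal/mol, the farthest that the span runs from its median; such a margin leaves the continuum model's own error aside. This step's barrier by the rule is 14.9 kcal/mol plus 1.5 kcal/mol, which is 16.4 kcal/mol; computed in the conductor-like model of toluene, the barrier is 16.8 kcal/mol, a distance of 0.4 kcal/mol, inside the margin; with nothing added the gap would be 1.9 kcal/mol.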